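`c1cncc(C/[C:8](=[O+:9]/[O-:6])[CH2:4]c2cccnc2)c1`

H4-O6 forms and H4-C4 breaks in the reaction `c1cncc(C/[C:8](=[O+:9]/[O-:6])[CH2:4]c2cccnc2)c1>>c1cncc(C/[C:8]([O:9][OH:6])=[CH:4]\c2cccnc2)c1`. The step drawn here, read from left to right, is a 1,4-shift of a hydrogen from the syn alkyl group of a carbonyl oxide to its end oxygen. The reactant is a carbonyl oxide whose central carbon, C8, is double-bonded to O9. O9 bears the formal positive charge and is singly bonded to the end oxygen O6, which bears the formal negative charge and no hydrogen. C8 also carries two methylene groups, each bearing a pyridine ring through the ring carbon meta to the ring nitrogen. One of these methylene carbons is labelled C4; it holds H4, another hydrogen and its pyridine ring besides C8. The chain C4, C8, O9, O6 links the carbon that gives up H4 to the oxygen that takes it. C4-C8 rises to a double bond, and C8-O9 drops to a single bond. The product is a vinyl hydroperoxide: O6 now bears the former H4, neither oxygen carries a formal charge, and C4 now bears one hydrogen and its pyridine ring besides the double bond to C8. Measured from the reactant at its lowest located minimum, the two barriers share one level, B3LYP-D3(BJ)/def2-SVP in the gas phase, which also gave geometries and harmonic frequencies; in this class one molecule passes through the saddle point. Zero-point energy is what a molecule's vibrations keep at absolute zero; a barrier takes in its change from starting point to saddle point. The electronic barrier of this step, 14.3 kcal/mol, becomes 11.1 kcal/mol with zero-point energy: the correction amounts to -3.2 kcal/mol. Over 52 counted steps of the class: a median correction of -2.7 kcal/mol, -3.1 kcal/mol to -2.4 kcal/mol for four in five; this step's correction lies under that range. An estimate for a further step of the class: its electronic barrier with 2.7 kcal/mol taken off, give or take 0.4 kcal/mol; at least four counted steps in five bear that out. On this step the rule predicts 11.6 kcal/mol, the calculation finds 11.1 kcal/mol, 0.5 kcal/mol away, outside the margin.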